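The bonds to be made and broken between the labelled atoms stand in the reaction as drawn: `Br[C:3]([CH:8]=[CH2:5])=[CH2:4].c1csc([CH:1]=[O:2])c1>>Br[C:3]1=[CH:8][CH2:5][C@H:1](c2cccs2)[O:2][CH2:4]1`. As drawn, from left to right, this step is a hetero-Diels-Alder reaction of a diene with a heterodienophile. Two bonds have to be made: C5-C1 and C4-O2. The diene is `[CH2:5]=[CH:8][C:3](=[CH2:4])Br`, a chain of four carbons in the order C4, C3, C8, C5, with its two double bonds at C3-C4 and C5-C8. Both ends of the chain, C4 and C5, are methylene carbons. Bromine sits on C3, an inner carbon of the chain, and the other inner carbon, C8, carries one hydrogen. The heterodienophile is the aldehyde `[O:2]=[CH:1]c1cccs1`, and its reacting double bond is C1-O2. C1 bears one hydrogen and a thiophene ring, attached through the ring carbon next to sulfur. O2 bears no other group. The methylene end C5, on the hydrogen-bearing side of the diene, bonds to the aldehyde carbon C1. The methylene end C4, on the bromine-bearing side, bonds to the oxygen O2. C3-C4 drops to a single bond, C5-C8 drops to a single bond, and C1-O2 drops to a single bond. C8-C3 rises to a double bond. No atom leaves either molecule. At the saddle point of the calculation the reacting atoms form a ring of six atoms, and its shape is endo. The product `Br[C:3]1=[CH:8][CH2:5][C@H:1](c2cccs2)[O:2][CH2:4]1` has a new six-membered ring with O2 as its one oxygen atom, and bromine stays on C3, now a carbon of the ring's double bond. C1 now bears O2, C5, its hydrogen and the thiophene ring, and is drawn as a stereocentre. On geometries from B3LYP-D3(BJ)/def2-SVP throughout: electronic energies in the gas phase, with barriers from the separated molecules. At B3LYP-D3(BJ)/def2-SVP this step's barrier is 22.3 kcal/mol, at B3LYP-D3(BJ)/def2-TZVP 26.6 kcal/mol: a move by +4.3 kcal/mol. For that change the class's median is +3.9 kcal/mol over 638 steps computed alike; eight of ten lie between +3.0 kcal/mol and +4.9 kcal/mol; this step lies inside that span. For a next step of this class computed alike: add the class's median to the barrier at B3LYP-D3(BJ)/def2-SVP and allow for 1.0 kcal/mol: so near the sum came to the barrier at B3LYP-D3(BJ)/def2-TZVP in eight of ten or more of these steps. Tried on this step: 26.2 kcal/mol expected, 26.6 kcal/mol found at B3LYP-D3(BJ)/def2-TZVP: off by 0.4 kcal/mol, inside the allowance.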